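How do I read this step from its structures, and how far does its barrier depend on the calculation behind it?

Let us take the bonds in `[Cl:3][C:8][Cl:2].CC(=O)OCC[C:9]#[CH:5]>>CC(=O)OCC[C:9]1=[CH:5][C@@:8]1([Cl:3])[Cl:2]`: C8-C5 and C8-C9 have to be made, and no bond has to be broken. The step drawn here, read from left to right, is an addition of a singlet carbene to an alkyne (a cyclopropene forms).

Now each molecule in turn. One of them, `[Cl:3][C:8][Cl:2]`, is dichlorocarbene: its carbon C8 carries the chlorine atoms Cl2 and Cl3 and nothing else, so C8 has two neighbours as drawn. The other, `[CH:5]#[C:9]CCOC(C)=O`, has a triple bond between C9 and C5 at the end of a chain. C5 is the terminal carbon and bears one hydrogen atom. C9 bears no hydrogen; its substituent is a chain of two methylene groups that ends at the oxygen of an acetate ester. Two methylene groups therefore stand between C9 and that oxygen, and no bond in the chain or in the ester group changes in the drawn reaction.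

C8 is the one carbon that takes part in both new bonds, reaching C5 at one end of the triple bond and C9 at the other. In the same step C5-C9 drops to a double bond. No atom leaves, and the product holds every atom of both molecules.

What is new in the product, `CC(=O)OCC[C:9]1=[CH:5][C:8]1([Cl:3])[Cl:2]`, is a three-membered ring of C8, C5 and C9, with its double bond between C5 and C9. C8 now bears Cl2, Cl3 and both of the other ring carbons.

Both barriers are electronic energies in the gas phase, counted from the complex of the two partners, on geometries from B3LYP-D3(BJ)/def2-SVP. At B3LYP-D3(BJ)/def2-SVP the saddle point lies 1.6 kcal/mol below the separated molecules and above the complex to which they first bind, 5.3 kcal/mol below them: the barriers here count from that complex. Keep basis-set superposition in mind: with a double-zeta basis, partners that sit close use each other's basis functions, so the complex and the saddle point both come out a few kcal/mol too low relative to the separated molecules. +0.9 kcal/mol: by so much this step's barrier moves from B3LYP-D3(BJ)/def2-SVP, 3.7 kcal/mol, to B3LYP-D3(BJ)/def2-TZVP, 4.6 kcal/mol. Of its class 111 steps are computed alike: for them that move has a median of +0.6 kcal/mol, and eight of ten lie between 0.0 kcal/mol and +1.1 kcal/mol: this step lies inside that span. Add the class's median to a barrier at B3LYP-D3(BJ)/def2-SVP: in eight of ten or more of these steps the sum lay within 0.6 kcal/mol of the barrier at B3LYP-D3(BJ)/def2-TZVP; on a next step of the class allow for as much. On this step itself 3.7 kcal/mol with the median added gives 4.3 kcal/mol, 0.3 kcal/mol from the 4.6 kcal/mol at B3LYP-D3(BJ)/def2-TZVP: within that allowance; without the median added the miss is 0.9 kcal/mol; this step is itself among the 111 steps counted.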